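I start with the drawn structures. The first molecule is `Br[c:3]1[cH:5][cH:9][cH:2]o1`, a five-membered ring with one oxygen. C3 carries the bromine and sits next to the ring oxygen. C2 sits on the other side of that oxygen and carries a hydrogen. C5 and C9 are the two ring carbons in between. The second molecule is `C=C[CH:1]=[O:7]`. Its aldehyde carbon is C1, its oxygen is O7, and a vinyl group hangs on C1.

Now the bonds. C3-C1 forms. C2-O7 forms. C3-C5 drops to a single bond, and C9-C2 drops to a single bond. C5-C9 rises to a double bond. C1-O7 drops to a single bond. The vinyl group stays untouched on C1. The reacting atoms make a ring of six atoms at the transition state, and the approach is endo. The product is `C=C[C@@H]1O[C@@H]2C=C[C@@]1(Br)O2`.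

What would one expect for the energies? The forecaster reasoned that the five-membered ring gives up its cyclic stabilisation, and it reasoned that this should push the barrier up and eat into the energy released. The forecaster judged the carbonyl group a poor partner for this kind of ring closure. It reasoned that a strong double bond to oxygen would be traded for two single bonds. The forecaster thought the conjugation with the vinyl group would be sacrificed as well. It argued that the bromine should polarise the ring and ease the climb somewhat. The forecaster concluded that the reaction would release some energy.

Now I need numbers, and a convention comes with them: the level is ωB97M-V/def2-TZVP//B3LYP-D3(BJ)/def2-SVP in the gas phase and the energies are given in electronic energy, unless something else is named; a barrier is counted from the separated molecules. For the climb to the saddle point I get a barrier of 24.7 kcal/mol in electronic energy above the separated molecules at ωB97M-V/def2-TZVP//B3LYP-D3(BJ)/def2-SVP in the gas phase. On that height, the blind forecast of 27.0 kcal/mol for the barrier in electronic energy above the separated molecules at ωB97M-V/def2-TZVP//B3LYP-D3(BJ)/def2-SVP in the gas phase lies 2.3 kcal/mol over the calculated value. The two sides of the equation come next, with a reaction energy in electronic energy between the separate, relaxed molecules of the two sides at ωB97M-V/def2-TZVP//B3LYP-D3(BJ)/def2-SVP in the gas phase that comes to 1.4 kcal/mol. The blind forecast of -9.0 kcal/mol for the reaction energy in electronic energy between the separate, relaxed molecules of the two sides at ωB97M-V/def2-TZVP//B3LYP-D3(BJ)/def2-SVP in the gas phase lies 10.4 kcal/mol under the calculated value.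

I change the starting point. The two partners can form a complex, and the same saddle point then shows a barrier of 28.8 kcal/mol in electronic energy above the complex of the two partners at ωB97M-V/def2-TZVP//B3LYP-D3(BJ)/def2-SVP in the gas phase. At the geometry's own level, counted from the complex of the two partners the barrier in electronic energy at B3LYP-D3(BJ)/def2-SVP in the gas phase is 5.9 kcal/mol higher than counted from the separated molecules. One caution: in a basis of this size each partner borrows the other's basis functions once the two are close, which lowers the complex and the transition state by a few kcal/mol against the separated molecules (basis-set superposition).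

I change the level and keep the geometries: the barrier in electronic energy above the separated molecules in the gas phase, always with the saddle point and the minima on both sides as optimised at B3LYP-D3(BJ)/def2-SVP, comes to 23.9 kcal/mol at B3LYP-D3(BJ)/def2-SVP, 22.6 kcal/mol at B3LYP-D3(BJ)/6-31G(d), 22.1 kcal/mol at M06-2X/6-31G(d), 28.4 kcal/mol at ωB97X-D/def2-TZVP and 24.7 kcal/mol at ωB97M-V/def2-TZVP. I take the shifts one at a time. Going from B3LYP-D3(BJ)/def2-SVP to B3LYP-D3(BJ)/6-31G(d)//B3LYP-D3(BJ)/def2-SVP, in electronic energy in the gas phase, lowers the barrier, counted from the separated molecules, by 1.3 kcal/mol. Going from B3LYP-D3(BJ)/def2-SVP to M06-2X/6-31G(d)//B3LYP-D3(BJ)/def2-SVP, in electronic energy in the gas phase, lowers the barrier, counted from the separated molecules, by 1.8 kcal/mol. Going from B3LYP-D3(BJ)/def2-SVP to ωB97X-D/def2-TZVP//B3LYP-D3(BJ)/def2-SVP, in electronic energy in the gas phase, raises the barrier, counted from the separated molecules, by 4.5 kcal/mol.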